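`[H]/[N:4]=[N:9]\OC.C[NH:6]C`

Bonds to make: N9-H6 and N6-N4. Bond to break: N6-H6. That is my list, read off `[H]/[N:4]=[N:9]\OC.C[NH:6]C>>CO[NH:9][NH:4][N:6](C)C`.

I look at the partners. In `[H]/[N:4]=[N:9]\OC` N4 carries a hydrogen and is doubly bonded to N9, and N9 carries the methoxy group. In `C[NH:6]C` N6 carries two methyl groups and H6. The product `CO[NH:9][NH:4][N:6](C)C` has N6 attached to N4 and the former H6 sitting on N9. The amine adds across the nitrogen-nitrogen double bond. N9-N4 drops to a single bond.

Now I count the atoms that take part: N6, H6, N9, N4. At the saddle point the reacting atoms form a ring of four atoms. Good, that is the step.

How high is the barrier? And how does that number depend on the level named beside it? I need a convention before any energy, and I fix it now: unless something else is named, an energy here is an electronic energy at B3LYP-D3(BJ)/def2-SVP in the gas phase, and a barrier is counted from the separated molecules. The saddle point and the minima on both sides were optimised at B3LYP-D3(BJ)/def2-SVP; every other level is a single point on those structures.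

I begin with the geometry's own level, where the calculation finds a barrier in electronic energy above the separated molecules at B3LYP-D3(BJ)/def2-SVP in the gas phase that comes to 58.3 kcal/mol.

Next I take away the dispersion term and keep everything else, and I get a barrier in electronic energy above the separated molecules at B3LYP/def2-SVP//B3LYP-D3(BJ)/def2-SVP in the gas phase that comes to 63.0 kcal/mol. What does that term do here? Computed on these structures, at B3LYP-D3(BJ)/def2-SVP, in electronic energy, the D3(BJ) dispersion term lowers the barrier, counted from the separated molecules, by 4.7 kcal/mol.

One level remains. It yields a barrier in electronic energy above the separated molecules at ωB97M-V/def2-TZVP//B3LYP-D3(BJ)/def2-SVP in the gas phase that comes to 61.9 kcal/mol. Against my starting number, in electronic energy in the gas phase, the change from B3LYP-D3(BJ)/def2-SVP to ωB97M-V/def2-TZVP//B3LYP-D3(BJ)/def2-SVP raises the barrier, counted from the separated molecules, by 3.6 kcal/mol.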